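`CC(=O)OC[C:3]1=[CH:6][C@H:1](C)[S:7](=O)(=O)[CH2:5]1>>CC(=O)OC[C:3](/[CH:6]=[CH:1]/C)=[CH2:5].O=[S:7]=O`

`CC(C)(C)[C:3]1=[CH:6][C@H:1](C)[S:7](=O)(=O)[CH2:5]1>>CC(C)(C)[C:3](/[CH:6]=[CH:1]/C)=[CH2:5].O=[S:7]=O`

The pair shown is made of two reactions of a single class: from left to right as drawn, a cheletropic loss of sulfur dioxide from a 3-sulfolene to a diene each time.

One change between the two structures: the group on C3, acetoxymethyl in the acetoxymethyl member, tert-butyl in the tert-butyl member. On the left-hand side each member has one molecule, a five-membered ring of four carbons and one sulfur, with two oxygens on the sulfur. Going round the ring: C3, C6, C1, S7, C5, with the double bond between C3 and C6. On the right-hand side each member has two molecules: an open-chain diene and sulfur dioxide. The bond changes are the same in both members. C1-S7 and C5-S7 break, and S7 keeps its two oxygens as sulfur dioxide. C1-C6 rises to a double bond, C3-C5 rises to a double bond, and C6-C3 drops to a single bond. The diene reads C5, C3, C6, C1 along the chain, with a methylene end at C5. The changed group stands on C3 on both sides, directly on an atom whose bonds change. In the acetoxymethyl member a methylene carbon joins C3, with the ester oxygen one atom beyond it; in the tert-butyl member a quaternary carbon joins C3.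

For both members the reaction energy is taken between the separate, relaxed molecules of the two sides, right-hand side less left-hand side; what is compared throughout is the electronic reaction energy at B3LYP-D3(BJ)/def2-SVP; lower means further towards the negative; at 1.0 kcal/mol or less apart, two reaction energies are too close to call; the same structures, those optimised in the gas phase, are used in both media.

In the gas phase, 8.8 kcal/mol is computed as the reaction energy of the acetoxymethyl member, 13.5 kcal/mol as that of the tert-butyl member; the difference comes to 4.7 kcal/mol, and the lower value belongs to the acetoxymethyl member.

The reaction energies in a conductor-like polarizable continuum model of acetonitrile are 12.1 kcal/mol (the acetoxymethyl member) and 17.2 kcal/mol (the tert-butyl member), so that the acetoxymethyl member lies 5.1 kcal/mol lower.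

On paper, the tert-butyl member's reaction forwards and the acetoxymethyl member's backwards add up to an exchange, whose energy is the tert-butyl member's reaction energy less the acetoxymethyl member's.

The acetoxymethyl member's reaction energy shifts by +3.3 kcal/mol between the gas phase and the conductor-like model of acetonitrile; the tert-butyl member's shifts by +3.7 kcal/mol; the difference was +4.7 kcal/mol and becomes +5.1 kcal/mol: a change of 0.4 kcal/mol.

From 285 reactions of this class 365 pairs were formed and counted: a reaction energy shifts by 3.2 kcal/mol in the median, a difference by 0.5 kcal/mol (sizes only); eight in ten differences change by 0.9 kcal/mol at most; ranking is possible in the gas phase for 269 pairs: in the conductor-like model of acetonitrile the ranking comes out the same in 258, opposite in none, too close to call in 11; this pair was itself counted.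

For one more pair from the class, the difference in the gas phase serves as the estimate in the conductor-like model of acetonitrile, to within 0.9 kcal/mol eight times out of ten; in 258 of the 269 ranked pairs the lower member stays the same; the 0.5 kcal/mol of a difference compares with 3.2 kcal/mol for a reaction energy on its own: at least double; what is measured is the change of medium, not the error of the continuum model.

For this pair the rule is off by 0.4 kcal/mol, a miss within the 0.9 kcal/mol that covers eight pairs in ten; and the acetoxymethyl member keeps the lower reaction energy from the gas phase to the conductor-like model of acetonitrile.

How often such an estimate holds was counted on some computed cases of the class; for further cases it may hold less often.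

The gas-phase reaction energies are better taken from ωB97M-V/def2-TZVP, which on the same geometries gives +17.7 kcal/mol for the acetoxymethyl member and +21.6 kcal/mol for the tert-butyl member.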